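Question: what barrier, what lengths of the two forming bonds and what kind of transition state does the cycloaddition `Clc1ccccc1[C:1]#[N+:7][O-:8].C[C:5](C)=[CH2:9]>>C[C:5]1(C)[O:8][N:7]=[C:1](c2ccccc2Cl)[CH2:9]1` have?

On seeing the structures, the forecaster thought of a cycloaddition of a three-atom unit across a carbon-carbon double bond, closing a five-membered ring. The forecaster reasoned that the unsubstituted methylene end of the alkene would attack the nitrile carbon, and that the oxygen would close onto the carbon with the two methyl groups. That carbon was expected to carry some positive charge on the way, which the forecaster thought the two methyl groups would stabilise. For the barrier, the forecaster argued that the aryl group with its chlorine, conjugated with the reacting unit, should take away some reactivity, and that the doubly substituted alkene should make up for it. For the geometry, the forecaster pictured the carbon-carbon contact as the shorter of the two at the saddle point. The oxygen-carbon contact was expected to be the longer one, since the forecaster thought the two methyl groups would get in its way. The forecaster judged that the reaction should release much energy, because two sigma bonds would be paid for with one pi bond of the alkene and part of the multiple bonding in the three-atom unit. From this the forecaster concluded that the saddle point should come early, with both contacts still long.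

Now the structures as drawn. C1 bears the chlorinated aryl ring and is joined to N7, which is joined to O8. C9 is the methylene carbon of the alkene, and C5 bears the two methyl groups. The new bonds are C1-C9 and O8-C5. In the naming used from here on, partner A is `[O-:8][N+:7]#[C:1]c1ccccc1Cl`, which bears C1, N7 and O8, and partner B is `[CH2:9]=[C:5](C)C`, which bears C5 and C9. At the saddle point the reacting atoms C1, N7, O8, C5 and C9 make up a ring of five atoms, and the path has a single stage.

Geometry comes next. The optimised saddle point has C1-C9 at 2.22 Å at the transition state, against C1-C9 at 1.52 Å at the product end of the path. On this contact, the blind forecast of 2.20 Å for C1-C9 at the transition state was 0.02 Å too short, which counts as a hit. The other contact stands as O8-C5 at 2.39 Å, and the ring, once closed, has O8-C5 at 1.47 Å at the product end of the path. The blind forecast of 2.50 Å for O8-C5 at the transition state was 0.11 Å too long, which counts as a hit. The motion across the saddle point belongs to a single imaginary frequency of 397i cm-1.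

How high does the saddle point lie? A word on conventions: energies are given in electronic energy at ωB97M-V/def2-TZVP//B3LYP-D3(BJ)/def2-SVP in the gas phase, unless something else is named, and a barrier is counted from the separated molecules. The cost of bringing the partners into shape can be split, and the 18.3 kcal/mol of electronic energy to distort partner A, the 4.8 kcal/mol of electronic energy to distort partner B and the electronic interaction energy of -14.1 kcal/mol between them add up to the barrier of 9.0 kcal/mol in electronic energy above the separated molecules at B3LYP-D3(BJ)/def2-SVP in the gas phase. The choice of functional and basis set also moves the value, as seen in a 16.0 kcal/mol barrier in electronic energy above the separated molecules at ωB97X-D/def2-TZVP//B3LYP-D3(BJ)/def2-SVP in the gas phase. The reference value is a 13.9 kcal/mol barrier in electronic energy above the separated molecules at ωB97M-V/def2-TZVP//B3LYP-D3(BJ)/def2-SVP in the gas phase. For that quantity, the blind forecast of 13.0 kcal/mol for the barrier in electronic energy above the separated molecules at ωB97M-V/def2-TZVP//B3LYP-D3(BJ)/def2-SVP in the gas phase was 0.9 kcal/mol too low, which counts as a hit. The product side is reached with a reaction energy in electronic energy between the separate, relaxed molecules of the two sides at ωB97M-V/def2-TZVP//B3LYP-D3(BJ)/def2-SVP in the gas phase that comes to -50.7 kcal/mol.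

What remains is where on the path the saddle point sits. For the bonding analysis, by bond order is meant the Wiberg bond order in the IAO basis, by charge the IAO charge, at B3LYP-D3(BJ)/def2-SVP. In these terms C1-C9 has covered 30% of the way to its product bond order at the transition state, and O8-C5 has covered 21% of the way to its product bond order. The calculation finds that on average the two forming bonds stand at 26% of their change in bond order. Regarding the position of the saddle point, the blind forecast that the transition state would be early holds: this is an early transition state.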